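`c1coc([CH2:3][OH:9])n1.COC[CH:5]=[O:8]`

On C3 of the alcohol sit a hydroxyl group and an oxazole ring, and on C5 of the aldehyde sit a doubly bonded oxygen and a methoxymethyl group: `c1coc([CH2:3][OH:9])n1.COC[CH:5]=[O:8]>>c1coc([CH:3]=[O:9])n1.COC[CH2:5][OH:8]`. The step drawn here, read from left to right, is an uncatalysed transfer of two hydrogens from an alcohol to a carbonyl group. The alcohol `[OH:9][CH2:3]c1ncco1` is built on a five-membered ring of three carbons, one oxygen and one nitrogen, with C3 attached at the ring carbon that lies between the oxygen and the nitrogen. C3 also carries two hydrogens, H3 among them, and O9 carries H9. The aldehyde `COC[CH:5]=[O:8]` has one hydrogen on C5, and O8 carries none. H3 passes from C3 to C5: H3-C3 breaks and H3-C5 forms. H9 passes from O9 to O8: O9-H9 breaks and H9-O8 forms. C3-O9 rises to a double bond, and C5-O8 drops to a single bond. The products are `[O:9]=[CH:3]c1ncco1`, an aldehyde with C3 as its carbonyl carbon on the ring, and `COC[CH2:5][OH:8]`, an alcohol in which C5 bears the former H3 beside its own hydrogen and O8 bears the former H9. The zero of every barrier is the separated molecules; every barrier here is an electronic energy at B3LYP-D3(BJ)/def2-SVP; nothing was optimised in a solvent model: the gas-phase geometries are kept, and the energy in such a model is computed on them as they are. For this step the calculation gives a barrier of 19.1 kcal/mol in a conductor-like polarizable continuum model of acetonitrile and of 18.2 kcal/mol in the SMD (solvation model based on density) continuum model of acetonitrile; that makes a shift of -0.9 kcal/mol. Taking the 249 counted steps of the class together, the shift of the barrier has -0.8 kcal/mol as its median and -1.0 kcal/mol to -0.5 kcal/mol as the span of eight in ten; this step is one of the counted; it lies within that span. With a further step of the class in view, the barrier in the conductor-like model of acetonitrile less 0.8 kcal/mol serves as the estimate of the one in the SMD model of acetonitrile; the margin on that is 0.3 kcal/mol (so far does the span reach from its median); what the margin covers is the shift's spread among the counted steps, not a model's error. This step's barrier by the rule is 19.1 kcal/mol less 0.8 kcal/mol, which is 18.3 kcal/mol; the barrier computed in the SMD model of acetonitrile is 18.2 kcal/mol, a distance of 0.1 kcal/mol, inside the margin; the barrier in the conductor-like model of acetonitrile, left as it is, lies 0.9 kcal/mol from the value computed in the SMD model of acetonitrile. On the same geometries the more reliable ωB97M-V/def2-TZVP puts this step's gas-phase barrier 10.6 kcal/mol higher than B3LYP-D3(BJ)/def2-SVP does.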